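Look first at what sits on the reacting atoms in the step as drawn: `[CH3:6][OH:8].CCC[C@@H](C)[CH:4]=[O:1]>>[CH2:6]=[O:8].CCC[C@@H](C)[CH2:4][OH:1]`. C6 carries O8, three hydrogens with H6 among them, and no alkyl group. O8 carries H8. C4 is a carbonyl carbon: it is double-bonded to O1, carries one hydrogen, and is joined to a carbon that bears a methyl group and a propyl group.

As drawn, from left to right, this step is an uncatalysed transfer of two hydrogens from an alcohol to a carbonyl group.

Which bonds must change? H6-C6 and O8-H8 break, and H6-C4 and H8-O1 form. As drawn, C6-O8 rises to a double bond and C4-O1 drops to a single bond.

What would you expect from these structures? The forecaster reasoned that C6 would give up H6 reluctantly with no alkyl group beside it. It reasoned that the branched chain on C4 would make that carbon a slightly worse acceptor of H6. The forecaster concluded that the step as written would be somewhat uphill, and it inferred that the transition state would be late. The forecaster argued that the stretching of H6-C6 would come before the tightening of H6-C4. It expected a path in a single stage, with one transition state and no intermediate. The forecaster judged that the motion of H6 would set the barrier, and it guessed a value for that barrier.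

Now to the calculation: the level is B3LYP-D3(BJ)/def2-SVP in the gas phase and the energies are given in electronic energy, unless something else is named; a barrier is counted from the complex of the two partners. Bond orders are Wiberg bond orders in the IAO basis.

Put your eye on H6 and H8 and on the atoms they sit between: 1% into the stretch of the path in which the bonds change, the electronic energy at B3LYP-D3(BJ)/def2-SVP in the gas phase stands at 13.7 kcal/mol above the complex of the two partners; H6-C4 is 1.91 Å long (bond order 0.05), H8-O1 is 1.61 Å long (0.11), H6-C6 is 1.11 Å long (0.90), O8-H8 is 0.98 Å long (0.76). Now take the same atoms again: 49% into that stretch the energy stands at 33.7 kcal/mol; H6-C4 is 1.34 Å long (bond order 0.46), H8-O1 is 1.17 Å long (0.46), H6-C6 is 1.34 Å long (0.47), O8-H8 is 1.22 Å long (0.41).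

Where does the transition state lie? The transition state comes at 49% of the stretch of the path in which the bonds change. As for its position in terms of bond change, the blind forecast that the transition state would be late does not hold: the four forming and breaking bonds have made 51% of their change in bond order at the transition state, on average: by that measure (under 40% early, over 60% late) it is central; where it lies on the way, in per cent of the stretch, is another measure.

How far along are the four bonds at that point? At the transition state, H6-C4, H8-O1, H6-C6 and O8-H8 are about equally far along.

Now look at the two bonds to H6. H6-C6 reaches half of its change at 48% of the stretch of the path in which the bonds change, and H6-C4 reaches half of its change at 49% of that stretch. On the sequence of these two, the blind forecast that H6-C6 would change before H6-C4 along the path stays open: the calculation does not settle it.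

What does the path look like as a whole? The forecast that the path would run in one stage holds: the path has a single stage.

And how high is the barrier? The calculation gives a 38.3 kcal/mol barrier in electronic energy above the complex of the two partners at ωB97M-V/def2-TZVP//B3LYP-D3(BJ)/def2-SVP in the gas phase and a 33.7 kcal/mol barrier in electronic energy above the complex of the two partners at B3LYP-D3(BJ)/def2-SVP in the gas phase. The blind forecast of 35.0 kcal/mol for the barrier in electronic energy above the complex of the two partners at B3LYP-D3(BJ)/def2-SVP in the gas phase was 1.3 kcal/mol too high, which counts as a hit.

Finally, the point at 49% of the stretch of the path in which the bonds change is not the path's end: its energy stands 24.1 kcal/mol above the minimum at the product end of the path. The calculation finds a reaction energy of 9.6 kcal/mol in electronic energy between the minima at the two ends of the path at B3LYP-D3(BJ)/def2-SVP in the gas phase.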